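Which bonds change in the step `C=[C:5]1[C:6](C)=[C:3](N)C[NH:9]1>>C=[C:5]=[C:6](C)[C:3]1(N)C[NH:9]1`, and what correction and what margin belong to its barrier?

In the reactant, C3 bears an amino group, C6 a methyl group and C5 an exocyclic methylene group, while N9 bears one hydrogen. This step is classed by the bonds that change in it: a carbon-nitrogen bond forms, a carbon-nitrogen bond breaks, a carbon-carbon single bond becomes a double bond and a carbon-carbon double bond becomes a single bond; the other members are steps that start from one molecule, taken from two public data sets and computed anew, that share this pattern. Membership goes by the changing bonds and by which of them share an atom, not by what else the molecule bears; the largest member has 9 non-hydrogen atoms.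

The reactant `C=[C:5]1[NH:9]C[C:3](N)=[C:6]1C` is a single molecule with a ring of five atoms: N9, C5, C6, C3 and the methylene carbon that links C3 to N9. Within that ring, C3 and C6 share a double bond, and C5 and C6 share a single bond. In the step, N9-C3 forms and N9-C5 breaks. C3-C6 drops to a single bond, and C5-C6 rises to a double bond. At the saddle point, the reacting atoms N9, C3, C6 and C5 form a ring of four atoms. New in the product `C=[C:5]=[C:6](C)[C:3]1(N)C[NH:9]1` are a three-membered ring of N9, C3 and the methylene carbon, with the amino group on the ring atom C3, and an allene unit in which C5 bears two double bonds and C6 bears the methyl group.

Measured from the minimum at the reactant end of the path, the two barriers share one level, B3LYP-D3(BJ)/def2-SVP in the gas phase, which also gave geometries and harmonic frequencies; in this class one molecule passes through the saddle point. To the electronic barrier is added the change in zero-point energy, the energy that a molecule's vibrations keep even at absolute zero. -3.2 kcal/mol: that is the correction of this step, whose barrier is 86.9 kcal/mol in electronic energy and 83.7 kcal/mol with zero-point energy. Four in five of 165 counted steps of the class show a correction from -2.9 kcal/mol to -1.1 kcal/mol, median -1.8 kcal/mol; this step's correction lies under that range. On a further step of the class take 1.8 kcal/mol off the electronic barrier and keep a margin of 1.1 kcal/mol: that held in at least four of five counted steps. Applied here the rule yields 85.1 kcal/mol, the calculation 83.7 kcal/mol; that leaves 1.4 kcal/mol, which is outside the margin.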